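Let us start with what is drawn. The dipole is `CN(C)C(=O)[CH:5]=[N+:1]=[N-:6]`: C5 bears one hydrogen and the dimethylamide carbonyl, and the chain runs from C5 through N1 out to the terminal N6. The partner is `C[C:7]#[C:4]Br`, with a methyl group on C7 and bromine on C4. In the product `CN(C)C(=O)[C@H:5]1[N:1]=[N:6][C:4](Br)=[C:7]1C` we see that C5-C7 forms and N6-C4 forms, so a five-membered ring closes, C5 ends up saturated, and bromine stands on the carbon next to nitrogen.

What would one expect for the height of the climb? The forecaster reasoned that the amide conjugates with the diazo unit and should make the dipole less reactive. It reasoned that bromine pulls the alkyne orbitals down a little while the methyl group would push the other way, so the partners should be poorly matched. It expected an internal alkyne to be slower than a terminal one. The forecaster thought the s-trans arrangement would cost nothing special. For the energy of reaction, the forecaster argued that two pi bonds would be traded for two sigma bonds, and it expected the loss of amide conjugation at C5 to take something back.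

Now we need a convention: barriers are counted from the separated molecules; unless something else is named they are given in electronic energy, in the gas phase, at ωB97M-V/def2-TZVP//B3LYP-D3(BJ)/def2-SVP. For this saddle point, with its ring of five reacting atoms, we write on the board a barrier of 22.8 kcal/mol in electronic energy above the separated molecules at ωB97M-V/def2-TZVP//B3LYP-D3(BJ)/def2-SVP in the gas phase. On that height, the blind forecast of 21.0 kcal/mol for the barrier in electronic energy above the separated molecules at ωB97M-V/def2-TZVP//B3LYP-D3(BJ)/def2-SVP in the gas phase came out 1.8 kcal/mol too low, which counts as a hit. The blind forecast of -40.0 kcal/mol for the reaction energy in electronic energy between the separate, relaxed molecules of the two sides at ωB97M-V/def2-TZVP//B3LYP-D3(BJ)/def2-SVP in the gas phase came out 14.8 kcal/mol too high.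

The same saddle point can be quoted in other kinds of energy, and we walk through them in turn. As a start, going from electronic energy to electronic energy with zero-point energy at B3LYP-D3(BJ)/def2-SVP in the gas phase raises the barrier, counted from the separated molecules, by 1.1 kcal/mol. Next, going from electronic energy to enthalpy at B3LYP-D3(BJ)/def2-SVP in the gas phase moves the barrier, counted from the separated molecules, by 0.6 kcal/mol, which counts as about the same. With the harmonic free energy the calculation arrives at a barrier of 35.3 kcal/mol in free energy (harmonic, 1 atm) above the separated molecules at ωB97M-V/def2-TZVP//B3LYP-D3(BJ)/def2-SVP in the gas phase. Then comes the treatment of low modes after Grimme. There each vibration's entropy is placed between that of a harmonic oscillator and that of a free rotor, closer to the rotor the softer the vibration is, while zero-point energy and enthalpy stay harmonic. Quoted that way, we have a barrier of 36.4 kcal/mol in free energy (low modes after Grimme, 1 atm) above the separated molecules at ωB97M-V/def2-TZVP//B3LYP-D3(BJ)/def2-SVP in the gas phase. Changing the standard state as well, we end at a barrier of 34.5 kcal/mol in free energy (low modes after Grimme, 1 M) above the separated molecules at ωB97M-V/def2-TZVP//B3LYP-D3(BJ)/def2-SVP in the gas phase.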